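Groups first. On the nitrile oxide `Cl[C:2]#[N+:5][O-:1]` the chlorine sits directly on C2, C2 is bonded to N5, and N5 carries O1. N5 has the formal positive charge and O1 the formal negative one. On the alkene `CC(=O)O[CH:6]=[C:8](C)C`, C6 carries one hydrogen and the oxygen of the acetate group, while C8 carries two methyl groups and no hydrogen. The two ends of the double bond look quite unalike: one has an oxygen on it, the other two carbons.

The nitrile oxide offers two ends as well, C2 and O1, and each has to find one alkene carbon. That gives two pairings, and that is the fork. On the methyl-bearing carbon at carbon path, `Cl[C:2]#[N+:5][O-:1].CC(=O)O[CH:6]=[C:8](C)C>>CC(=O)O[C@H:6]1[O:1][N:5]=[C:2](Cl)[C:8]1(C)C`, C2-C8 forms and O1-C6 forms. On the methyl-bearing carbon at oxygen path, `Cl[C:2]#[N+:5][O-:1].CC(=O)O[CH:6]=[C:8](C)C>>CC(=O)O[C@H:6]1[C:2](Cl)=[N:5][O:1][C:8]1(C)C`, C2-C6 forms and O1-C8 forms. Each pairing closes a ring of five atoms made of C2, N5, O1, C6 and C8, and only the sequence around the ring differs. In both, C6-C8 drops to a single bond, and C2-N5 goes from the triple bond as drawn to a double bond.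

Reading the two rings: with C8 on C2, C6 ends up between O1 and the acetate oxygen, and that carbon then carries two oxygens. With C8 on O1, C6 sits next to C2, and the two methyl groups stand on the carbon beside the ring oxygen. The chlorine stays on C2 in both rings, and the acetate group stays on C6.

From the structures one would expect C2 to be the electrophilic end of the nitrile oxide, with the chlorine adding to that. The forecaster reasoned that the decisive contact would be between C2 and the better nucleophile of the two alkene carbons. The forecaster reasoned that the ester oxygen on C6 would feed electron density through the double bond onto C8. C8 should then be the nucleophilic end, and C6 should end up bonded to O1. The two methyl groups on C8 should work against this pairing, and the forecaster judged that they would eat into the electronic advantage. The forecaster expected that the methyl-bearing carbon at carbon path would have the lower barrier.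

The level is ωB97M-V/def2-TZVP//B3LYP-D3(BJ)/def2-SVP in the gas phase and the energies are given in electronic energy, unless something else is named; a barrier is counted from the separated molecules. On the barriers themselves, the blind forecast that the methyl-bearing carbon at carbon path would have the lower barrier does not hold: the barrier in electronic energy above the separated molecules at ωB97M-V/def2-TZVP//B3LYP-D3(BJ)/def2-SVP in the gas phase on the methyl-bearing carbon at oxygen path, 10.7 kcal/mol, and that on the methyl-bearing carbon at carbon path, 10.9 kcal/mol, are about the same.

With the heights in hand, back to the saddle points, where the reacting atoms form a ring of five atoms on each path. Following the pairing of C8 with C2, the calculation has 2.30 Å for C2-C8 and 2.45 Å for O1-C6 at the transition state of the methyl-bearing carbon at carbon path. The optimised structure on the rival path has 2.27 Å for C2-C6 and 2.44 Å for O1-C8 at the transition state of the methyl-bearing carbon at oxygen path.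

Next, how far the bonds have come. The bond orders are of Wiberg's kind, in the IAO basis, at B3LYP-D3(BJ)/def2-SVP. The two paths are about the same in the mean share of their change in bond order that the two forming bonds have made and the synchronicity, all at the transition state. As for the position on the reaction path, the transition state is early in both paths.

Now the two paths set against each other. In the calculation, the barrier in electronic energy above the separated molecules at ωB97M-V/def2-TZVP//B3LYP-D3(BJ)/def2-SVP in the gas phase of the methyl-bearing carbon at carbon path and that of the methyl-bearing carbon at oxygen path lie 0.2 kcal/mol apart, which counts as about the same. The methyl-bearing carbon at oxygen path and the methyl-bearing carbon at carbon path lie too close to name a winner.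

For the two ring products, the reaction energy in electronic energy between the separate, relaxed molecules of the two sides at ωB97M-V/def2-TZVP//B3LYP-D3(BJ)/def2-SVP in the gas phase on the methyl-bearing carbon at oxygen path, -62.6 kcal/mol, is higher than that on the methyl-bearing carbon at carbon path, -64.8 kcal/mol.

For one more look at the barriers, the barrier in electronic energy above the separated molecules at B3LYP-D3(BJ)/def2-SVP in the gas phase on the methyl-bearing carbon at oxygen path, 5.2 kcal/mol, and that on the methyl-bearing carbon at carbon path, 5.1 kcal/mol, are about the same.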